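Student: In `CCCOCC`, what happens to the bonds, and in what order, when the molecule falls apart into three fragments?

Tutor: Let us start with what the drawing shows. With its labels the ether is `C[CH2:1][O:6][CH2:7][CH2:5]C`. The oxygen O6 sits between two carbons. On one side is C1, which carries a methyl group and the hydrogen H1. On the other side is the methylene carbon C7, and next to it stands C5, which carries a methyl group and the hydrogen H5. The products are `C=CC`, `[H][H]` and `CC=O`.

Now compare the two sides of the arrow. C7-O6 breaks, which separates the propyl part from the oxygen. C5-H5 breaks and C1-H1 breaks, which frees two hydrogens, and H5-H1 forms between them. C5-C7 rises to a double bond in the alkene, and O6-C1 rises to a double bond in the aldehyde. Trace the reacting atoms round: H5, C5, C7, O6, C1, H1 and back to H5. That is a ring of six atoms at the transition state.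

The drawing leaves several things open. Where do the atoms stand at the start of the stretch in which the bonds change, and what is the energy there? Do the two bonds from carbon to hydrogen change together or one after the other? Where on the path does the transition state lie, and how high is it?

Two conventions come in ahead of the numbers. On energies, unless something else is named, an energy here is an electronic energy at B3LYP-D3(BJ)/def2-SVP in the gas phase, and a barrier is counted from the minimum at the reactant end of the path. On bonding, bond orders are Wiberg bond orders in the IAO basis and charges are IAO charges.

Look at the four bonds that are made or broken, near the reactant end. The calculation finds that 3% into the stretch of the path in which the bonds change, the electronic energy at B3LYP-D3(BJ)/def2-SVP in the gas phase stands at 29.7 kcal/mol above the minimum at the reactant end of the path; H5-H1 is 1.56 Å long (bond order 0.02), C5-H5 is 1.11 Å long (0.91), C7-O6 is 1.76 Å long (0.84), C1-H1 is 1.10 Å long (0.91).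

The next thing to ask about is the pair of carbon-hydrogen bonds, one on each side of the oxygen. On their sequence the calculation finds that along the path C5-H5 and C1-H1 change together.

Then comes the top of the path. According to the calculation, the transition state lies at 56% of the stretch of the path in which the bonds change. How do the new hydrogen-hydrogen bond and the ether bond compare there? The calculation finds that at the transition state, H5-H1 is less advanced than C7-O6.

How high is that top? For the path itself the calculation gives a 69.6 kcal/mol barrier in electronic energy above the minimum at the reactant end of the path at B3LYP-D3(BJ)/def2-SVP in the gas phase. On the same geometries the calculation also gives a 76.3 kcal/mol barrier in electronic energy above the minimum at the reactant end of the path at ωB97M-V/def2-TZVP//B3LYP-D3(BJ)/def2-SVP in the gas phase.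

Finally, look at the same four bonds beyond the transition state, where the three fragments begin to show. There the calculation finds that 74% into the stretch of the path in which the bonds change, the electronic energy at B3LYP-D3(BJ)/def2-SVP in the gas phase stands at 63.6 kcal/mol above the minimum at the reactant end of the path; H5-H1 is 0.80 Å long (bond order 0.77), C5-H5 is 1.68 Å long (0.15), C7-O6 is 2.20 Å long (0.13), C1-H1 is 1.78 Å long (0.12).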